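Look at what sits on the reacting atoms in `Cl[C:9]#[CH:4].C[S:1][OH:3]>>C[S@@:1]([C:9](Cl)=[CH2:4])=[O:3]`. C9 carries a chlorine and C4 carries one hydrogen, and a triple bond joins the two. S1 carries a methyl group and O3, and O3 carries H3. In the product C4-C9 is drawn as a double bond, with the chlorine still on C9 and the methyl group still on S1. C4 has gained H3, so that end becomes a methylene group, and S1 is bonded to the carbon that bears the chlorine. O3 stays on S1, drawn there with a double bond. Two bonds form, C4-H3 and C9-S1, and O3-H3 breaks.

The step drawn here, read from left to right, is a syn addition of a sulfenic acid to an alkyne over five centres, giving the vinyl sulfoxide.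

As a chemist planning this reaction, I want a few things from the calculation. How high is the saddle point between these two ends? When somebody quotes the barrier, which number do they mean, given that one saddle point can be quoted in several kinds of energy? And where does the path finish?

Some ground rules before any figure: unless something else is named, an energy here is an electronic energy at ωB97M-V/def2-TZVP on geometries from B3LYP-D3(BJ)/def2-SVP in the gas phase and a barrier is counted from the separated molecules. The plain figure for this saddle point is a barrier that comes to 10.2 kcal/mol above the separated molecules, in electronic energy at ωB97M-V/def2-TZVP//B3LYP-D3(BJ)/def2-SVP in the gas phase. Zero-point motion goes in next, and the saddle point then has a barrier that comes to 9.6 kcal/mol above the separated molecules, in electronic energy with zero-point energy at ωB97M-V/def2-TZVP//B3LYP-D3(BJ)/def2-SVP in the gas phase.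

The enthalpy of activation is the heat content of the saddle point minus that of the separated molecules. This step has a barrier that comes to 8.7 kcal/mol above the separated molecules, in enthalpy at ωB97M-V/def2-TZVP//B3LYP-D3(BJ)/def2-SVP in the gas phase.

Free energy is the kind I care about when planning a reaction, and the harmonic treatment yields a barrier that comes to 20.2 kcal/mol above the separated molecules, in free energy (harmonic, 1 atm) at ωB97M-V/def2-TZVP//B3LYP-D3(BJ)/def2-SVP in the gas phase. Treating the low modes after Grimme brings a barrier that comes to 20.4 kcal/mol above the separated molecules, in free energy (low modes after Grimme, 1 atm) at ωB97M-V/def2-TZVP//B3LYP-D3(BJ)/def2-SVP in the gas phase. One further choice remains, the standard state. On the other standard state, the harmonic treatment yields a barrier that comes to 18.3 kcal/mol above the separated molecules, in free energy (harmonic, 1 M) at ωB97M-V/def2-TZVP//B3LYP-D3(BJ)/def2-SVP in the gas phase. The Grimme treatment on that standard state yields a barrier that comes to 18.5 kcal/mol above the separated molecules, in free energy (low modes after Grimme, 1 M) at ωB97M-V/def2-TZVP//B3LYP-D3(BJ)/def2-SVP in the gas phase.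

That leaves the question of where the step leads. The path shows a reaction energy that comes to -27.4 kcal/mol between the minima at the two ends of the path, in electronic energy at B3LYP-D3(BJ)/def2-SVP in the gas phase. It also shows a reaction energy that comes to -34.3 kcal/mol between the minima at the two ends of the path, in electronic energy at ωB97M-V/def2-TZVP//B3LYP-D3(BJ)/def2-SVP in the gas phase.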